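Question: which number is the barrier of the step below, given that one saddle point can be quoted in several kinds of energy?

Answer: in `FC(F)(F)c1cccc([CH2:7][C:5]Cl)c1>>FC(F)(F)c1cccc(/[CH:7]=[CH:5]/Cl)c1` the bond H7-C5 has to form and the bond H7-C7 has to break. On the left, C5 carries only the chlorine and C7, while C7 carries two hydrogens, H7 among them, and the aryl ring with its trifluoromethyl group in the meta position. H7 moves from C7 to C5, and C7-C5 rises to a double bond. The step drawn here, read from left to right, is a 1,2-shift of hydrogen in a singlet carbene.

How high does the saddle point stand above the reactant? How far does that number move from one kind of energy to the next? Does the standard state change it? And where does the step end?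

Energies are given in electronic energy at ωB97M-V/def2-TZVP//B3LYP-D3(BJ)/def2-SVP in the gas phase, unless something else is named, and a barrier is counted from the reactant at its lowest located minimum. Starting from the bare electronic energy, the saddle point stands at a barrier of 8.5 kcal/mol in electronic energy above the reactant at its lowest located minimum at ωB97M-V/def2-TZVP//B3LYP-D3(BJ)/def2-SVP in the gas phase. The first correction brings in zero-point energy, and the step then shows a barrier of 6.6 kcal/mol in electronic energy with zero-point energy above the reactant at its lowest located minimum at ωB97M-V/def2-TZVP//B3LYP-D3(BJ)/def2-SVP in the gas phase.

The enthalpy of activation is the enthalpy of the saddle point minus the enthalpy of the reactant, each containing the electronic energy, the zero-point energy and the thermal energy of that structure. Counted this way, the step has a barrier of 6.4 kcal/mol in enthalpy above the reactant at its lowest located minimum at ωB97M-V/def2-TZVP//B3LYP-D3(BJ)/def2-SVP in the gas phase.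

Free energy comes next, and its harmonic form places the saddle point at a barrier of 7.2 kcal/mol in free energy (harmonic, 1 atm) above the reactant at its lowest located minimum at ωB97M-V/def2-TZVP//B3LYP-D3(BJ)/def2-SVP in the gas phase. With the other standard state, the harmonic form stands at a barrier of 7.2 kcal/mol in free energy (harmonic, 1 M) above the reactant at its lowest located minimum at ωB97M-V/def2-TZVP//B3LYP-D3(BJ)/def2-SVP in the gas phase. Treating the low modes after Grimme, the calculation arrives at a barrier of 6.7 kcal/mol in free energy (low modes after Grimme, 1 atm) above the reactant at its lowest located minimum at ωB97M-V/def2-TZVP//B3LYP-D3(BJ)/def2-SVP in the gas phase. The same treatment with the other standard state comes to a barrier of 6.7 kcal/mol in free energy (low modes after Grimme, 1 M) above the reactant at its lowest located minimum at ωB97M-V/def2-TZVP//B3LYP-D3(BJ)/def2-SVP in the gas phase.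

Now the end of the path. The step has a reaction energy in electronic energy between the minima at the two ends of the path at ωB97M-V/def2-TZVP//B3LYP-D3(BJ)/def2-SVP in the gas phase that comes to -59.6 kcal/mol. The step also shows a reaction energy in electronic energy between the minima at the two ends of the path at B3LYP-D3(BJ)/def2-SVP in the gas phase that comes to -64.6 kcal/mol.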